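How high is the barrier when an amide turns about the link between its carbonyl carbon and its nitrogen? The neural network potential OrbMol v2 supplied the coordinates and energies. The answer begins with the drawings, each of which holds a carbonyl carbon bonded to a nitrogen that carries one hydrogen and one ring carbon.

Case A, `Cc1c(-c2nc3ccccc3s2)ccc[c:2]1[NH:3][C:5]([c:1]1cc([N+](=O)[O-])ccc1Cl)=[O:4]`, has C5 bonded to O4, N3 and C1. N3 holds H3 and C2, a carbon of a benzene ring that also bears a methyl group and a benzothiazole unit, while C1 belongs to a second benzene ring with a chlorine on the adjacent ring carbon and a nitro group further round.

Case B, `C[C:11](=[O:7])[NH:8][c:10]1c2c(-c3ccccc3)c(-c3ccccc3)nnc2n[nH:12]1`, has C11 bonded to O7, N8 and a methyl group. N8 holds H8 and C10, a carbon of a five-membered ring fused to a six-membered ring that bears two phenyl groups, and H12 sits on the ring nitrogen bonded to C10.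

Case C, `CCOC(=O)c1c(N)s[c:16]([C:18](=[O:13])[NH:14][c:17]2cc(C)cc(C)c2)c1C`, has C18 bonded to O13, N14 and C16, a carbon of a thiophene ring that also carries an amino group, an ethyl ester and a methyl group. N14 holds H14 and C17, a carbon of a benzene ring with two methyl groups.

Each shows a turn around the carbon-nitrogen bond of an N-aryl amide. How do the barriers rank?

At the start H3 of case A stands on the side of O4, and at the end C2 does. C5-N3 of case A is 1.36 Å at the start, 1.44 Å at the saddle point and 1.36 Å at the end. C2-N3 of case A turns as well on the way, and a turn about C5-C1 of case A comes with the motion.

At the start C10 of case B stands on the side of O7, and at the end H8 does. At the transition state C11-N8 of case B comes to 1.45 Å; it is 1.37 Å at the start and 1.39 Å at the end. The contact H12···O7 of case B goes from 2.1 Å at the start to 2.3 Å at the saddle and to 4.4 Å at the end. A turn about N8-C10 of case B comes with the motion.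

At the start C17 of case C stands on the side of O13, and at the end H14 does. C18-N14 of case C reads 1.45 Å at the transition state, against 1.38 Å at the start and 1.38 Å at the end. The group joined through C16-C18 of case C turns as well, and N14-C17 of case C turns as well on the way.

OrbMol v2 mimics ωB97M-V in def2-TZVPD. The energies now follow from these geometries. Barriers count from the starting form, as gas-phase electronic energy. The calculation returns a barrier of 10.2 kcal/mol for case C and a saddle point 15.5 kcal/mol above the start for case A. Each barrier comes from one starting conformer only. The calculation also yields a 21.1 kcal/mol barrier for case B. The molecules differ in more than the groups beside the axis. The end minus the start of case A comes to 0.6 kcal/mol, and the two count as level. One transition state was found in each molecule, and more may exist. The end of case B lies 6.2 kcal/mol above the start, and the end of case C lies 1.8 kcal/mol above the start. The barriers rise in the order case C, case A, case B.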